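The enone `C/[C:5]([CH3:1])=[C:3](\C)[C:2](c1ccccc1)=[O:6]` has a phenyl group on the carbonyl carbon C2, a methyl group on its neighbour C3 and a methyl group on C5; C5 also bears the methyl carbon C1, which holds H1, and O6 is the carbonyl oxygen. Read from left to right, the step is drawn as `C/[C:5]([CH3:1])=[C:3](\C)[C:2](c1ccccc1)=[O:6]>>C[C:5](=[CH2:1])/[C:3](C)=[C:2](/c1ccccc1)[OH:6]`. H1 leaves C1 and ends on O6, so H1-C1 breaks and H1-O6 forms. In the drawing, C1-C5 rises to a double bond, C5-C3 drops to a single bond, C3-C2 rises to a double bond and C2-O6 drops to a single bond. The step drawn here, read from left to right, is a [1,5] sigmatropic shift of hydrogen from a methyl group, cis to the carbonyl group, to the oxygen of an enone or enal, giving a dienol.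

From these structures one would expect the ketone to be the more stable side, and the forecaster reasoned that the transition state should therefore lie late, close to the dienol. The forecaster argued that H1-C1 would change before H1-O6, with the carbon-hydrogen bond largely broken before the oxygen-hydrogen bond was well formed. The forecaster pictured one cyclic transition state with no intermediate, and it reasoned that the path would run in one stage. The forecaster judged the barrier by uncatalysed hydrogen transfers through a cyclic arrangement. The phenyl and methyl groups should give the transition state only limited help.

Unless something else is named, barriers are counted from the minimum at the reactant end of the path and given in electronic energy, in the gas phase, at B3LYP-D3(BJ)/def2-SVP. The bond orders are of Wiberg's kind, in the IAO basis. In the calculation, the atoms to look at on the climb are H1, C1 and O6: at 24% of the stretch of the path in which the bonds change, the electronic energy at B3LYP-D3(BJ)/def2-SVP in the gas phase is 18.3 kcal/mol above the minimum at the reactant end of the path, with H1-O6 at 1.59 Å (bond order 0.12), H1-C1 at 1.12 Å (0.79).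

Where does the transition state lie? 46% of the stretch of the path in which the bonds change lies before the transition state. The blind forecast that the transition state would be late does not hold: judged by how far the bond changes have come at the transition state, 53% on average (under 40% early, over 60% late), the transition state is central; the per cent of the stretch says where it lies on the way, which is another measure.

Do H1-C1 and H1-O6 change together or one after the other? H1-C1 and H1-O6 are about equally far along at the transition state. Along the path, H1-C1 reaches half of its change at 43% of the stretch of the path in which the bonds change, and H1-O6 reaches half of its change at 45% of that stretch. On the sequence of these two bonds, the blind forecast that H1-C1 would change before H1-O6 along the path stays open: the calculation does not settle it.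

How high is the barrier? The calculation gives a 32.2 kcal/mol barrier in electronic energy above the minimum at the reactant end of the path at ωB97M-V/def2-TZVP//B3LYP-D3(BJ)/def2-SVP in the gas phase. The path's own figure is a 28.2 kcal/mol barrier in electronic energy above the minimum at the reactant end of the path at B3LYP-D3(BJ)/def2-SVP in the gas phase. The blind forecast of 38.0 kcal/mol for the barrier in electronic energy above the minimum at the reactant end of the path at B3LYP-D3(BJ)/def2-SVP in the gas phase turned out 9.8 kcal/mol too high. For the path as a whole, the blind forecast that the path would run in one stage holds: along the path the bonds change in one stage.

H1-C1 and H1-O6 are again the bonds to look at on the other side of the transition state: at 97% of the stretch of the path in which the bonds change, the electronic energy at B3LYP-D3(BJ)/def2-SVP in the gas phase is 15.6 kcal/mol above the minimum at the reactant end of the path, with H1-O6 at 0.98 Å (bond order 0.76), H1-C1 at 1.85 Å (0.08). From the point at 97% of that stretch the energy has 4.3 kcal/mol yet to fall to the minimum at the product end of the path. The step carries a reaction energy of 11.3 kcal/mol in electronic energy between the minima at the two ends of the path at B3LYP-D3(BJ)/def2-SVP in the gas phase.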